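What can be read off the drawing before any number is asked for? The reactant is `[H]/N=[CH:2]/[C:3](=O)[CH:7]=[CH2:8]`. C3 is a carbonyl carbon and has two carbon neighbours. One is C2, the carbon of the imine group. The other is C7, the inner carbon of a vinyl group whose methylene end is C8. These four carbons are the reacting atoms in both channels, and in both the reacting atoms form a ring of four atoms at the transition state.

Which bonds must change? In channel 1, `[H]/N=[CH:2]/[C:3](=O)[CH:7]=[CH2:8]>>[H]/N=[CH:2]/[CH:7]1[C:3](=O)[CH2:8]1`, C3-C2 breaks, C2-C7 forms and C3-C8 forms. The product `[H]/N=C/C1CC1=O` has a three-membered ring that holds the carbonyl carbon, with the imine group as a substituent on the ring. In channel 2, `[H]/N=[CH:2]/[C:3](=O)[CH:7]=[CH2:8]>>[H]/N=[CH:2]/[CH2:8][CH:7]=[C:3]=O`, C3-C2 breaks as well and C2-C8 forms. C7-C8 drops to a single bond, C3-C7 rises to a double bond, and the product `[H]/N=C/CC=C=O` is drawn as a ketene.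

What would one make of this fork from the structures alone? The forecaster reasoned that channel 1 makes two new bonds for the one that is lost, and that partial bonding would therefore be spread over three carbons at the saddle point. It thought that the carbonyl oxygen could take up charge developing at C3. The forecaster argued that the burden of the small ring would be felt only in part at the saddle point. For channel 2 the forecaster pictured only one bond forming for the one that breaks, with poor overlap for the migrating carbon and much bonding lost. The imine group was expected to help both channels alike, and the carbonyl group was expected to help channel 1 more. The forecaster expected that channel 1 would have the lower barrier, by a definite margin.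

An energy needs its convention before it means anything: the level is B3LYP-D3/TZVP in the gas phase and the energies are given in electronic energy, unless something else is named; a barrier is counted from the reactant as the data set optimised it on its own. The energies are the RGD1 data set's own, at B3LYP-D3/TZVP; the set assigned each saddle point to its reaction with a trained classifier and reports no path followed from any of them at a DFT level; bond orders and charges are ours, at B3LYP-D3(BJ)/def2-SVP on the data set's geometries. On the ranking, the blind forecast that channel 1 would have the lower barrier does not hold: the barrier in electronic energy at B3LYP-D3/TZVP in the gas phase (above the reactant as the data set optimised it on its own) on channel 1, 82.9 kcal/mol, is higher than that on channel 2, 79.6 kcal/mol. As for the size of the difference, the blind forecast of 8.0 kcal/mol for the gap by which channel 1 would lie below the other, both barriers taken in electronic energy at B3LYP-D3/TZVP in the gas phase (above the reactant as the data set optimised it on its own), came out 11.3 kcal/mol too large.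

How far apart are the reacting atoms at each saddle point? The optimised structure of channel 1 has C3-C8 at 2.53 Å and C2-C7 at 1.70 Å and C3-C2 at 2.07 Å at the transition state of channel 1. That of channel 2 has C2-C8 at 2.13 Å and C3-C2 at 1.97 Å at the transition state of channel 2.

Lengths alone do not tell what share of its change a bond has made, and a definition is needed: bond orders are Wiberg bond orders in the IAO basis, at B3LYP-D3(BJ)/def2-SVP on the data set's geometries. In channel 1, C3-C2 has made 71% of its change in bond order at the transition state of channel 1, and C2-C7 has made 60% of its change in bond order. What of the bond that closes the ring? Here C3-C8 has made 16% of its change in bond order. Set beside the other new bond, at the transition state of channel 1, C3-C8 is less advanced than C2-C7. Set beside the breaking bond, C3-C2 is further along than C3-C8 at the transition state of channel 1. In channel 2, C2-C8 has made 43% of its change in bond order at the transition state of channel 2, and C3-C2 has made 56% of its change in bond order. On where the saddle points stand between the two sides, the transition state is central in both channels.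

What do the products add? In the calculation, the reaction energy in electronic energy at B3LYP-D3/TZVP in the gas phase (between the molecules of the two sides, each as the data set optimised it on its own) on channel 2, 1.6 kcal/mol, is lower than that on channel 1, 21.8 kcal/mol.

That leaves the barriers themselves. Between them, the barrier in electronic energy at B3LYP-D3/TZVP in the gas phase (above the reactant as the data set optimised it on its own) of channel 2 lies 3.3 kcal/mol below that of channel 1. Of the fork as a whole, channel 2 has the lower barrier of the two channels told here.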